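The bonds to be made and broken can be read off the drawing: `C[C:2]1=[CH:9][S:8][C@H:1]1c1cccnc1>>C/[C:2]([CH:9]=[S:8])=[CH:1]\c1cccnc1`. As drawn, from left to right, this step is a four-electron ring opening of a 2H-thiete. S8-C1 breaks, and it is the one bond lost outright; no two atoms that stand unbonded on the left are joined on the right. The left side is a four-membered ring holding one sulfur atom, S8, and three carbons, C1, C2 and C9, with a double bond between C2 and C9. The right side is an open chain: a thioaldehyde, with sulfur S8 at its end, joined through C9 to an alkene whose two carbons are C2 and C1. S8-C9 rises to a double bond. C2-C1 rises to a double bond. C9-C2 drops to a single bond. Each side is one molecule, and the two are isomers. C1 carries one hydrogen and a pyridine ring, attached through the ring carbon two bonds from the ring nitrogen. C2 carries a methyl group, and C9 carries one hydrogen, which becomes the thioaldehyde hydrogen on the right. C1 is a stereocentre in the ring. On the right it is an alkene carbon, and the drawing places the pyridine ring and the methyl group on the same side of C2-C1. A reaction energy here is the product side's energy less the reactant side's, taken between the reactant and the product, each at its lowest located minimum; the class is one in which one molecule becomes another; the geometries, the harmonic frequencies and the energies all come from one level, B3LYP-D3(BJ)/def2-SVP in the gas phase; 298.15 K, every species an ideal gas at 1 atm. The correction of this step is -0.1 kcal/mol: its reaction energy is -10.2 kcal/mol in electronic energy and -10.3 kcal/mol in free energy. By itself the entropy term is -0.6 kcal/mol: no molecule is gained or lost, so little free motion is traded for vibration or back; the rest of the correction, +0.5 kcal/mol, is zero-point energy and thermal enthalpy. Over 14,077 computed steps of every class in which one molecule becomes another (up to 26 non-hydrogen atoms), the corrections have their median at 0.0 kcal/mol; -1.7 kcal/mol to +2.8 kcal/mol holds four in five; a step of an unknown class can go by its electronic reaction energy alone, give or take 2.8 kcal/mol. Counting this class alone, 52 steps give a median correction of -0.9 kcal/mol, four in five between -1.5 kcal/mol and -0.2 kcal/mol; this step lies over that range. To estimate the reaction energy in free energy of a further step of this class, take 0.9 kcal/mol off its electronic reaction energy and allow 0.7 kcal/mol, as far as that range reaches from the median; the margins told here describe the correction's spread, not the reaction energy's accuracy. This step by the coarser rule: -10.2 kcal/mol unchanged, against -10.3 kcal/mol from the calculation, a gap of 0.1 kcal/mol, inside that rule's margin of 2.8 kcal/mol. By the class's rule the estimate is -10.2 kcal/mol less 0.9 kcal/mol, or -11.1 kcal/mol: a gap of 0.8 kcal/mol to the computed -10.3 kcal/mol, outside that rule's margin of 0.7 kcal/mol; the nearer estimate is the coarser one. On the same geometries the more reliable ωB97M-V/def2-TZVP gives this step an electronic reaction energy of -2.6 kcal/mol.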